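`C1CC1[C:1]#[N+:2][O-:6].CO/[CH:5]=[CH:8]/C#N`

Two bonds have to be made: C1-C5 forms between the carbon of the one molecule and an alkene carbon of the other, and O6-C8 forms between the terminal oxygen of the first molecule and the second alkene carbon. In the same step C1-N2 drops from a triple to a double bond, C5-C8 drops to a single bond, and no bond breaks. The whole change, with labels on the reacting atoms, is `C1CC1[C:1]#[N+:2][O-:6].CO/[CH:5]=[CH:8]/C#N>>CO[C@@H:5]1[C:1](C2CC2)=[N:2][O:6][C@H:8]1C#N`.

The first molecule, `[O-][N+]#CC1CC1`, labelled `C1CC1[C:1]#[N+:2][O-:6]`, is cyclopropanecarbonitrile oxide. Its reacting part is a chain of three atoms, C1, N2 and O6, with a formal positive charge on N2 and a formal negative charge on O6. C1 carries a cyclopropyl group, a three-membered carbon ring attached through one of its carbons, and O6 carries no substituent.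

The second molecule, `CO/C=C/C#N`, labelled `CO/[CH:5]=[CH:8]/C#N`, is an alkene drawn trans, with one hydrogen on each alkene carbon. C5 carries a methoxy group through its oxygen, and C8 carries a cyano group through its carbon.

The product, `CO[C@@H]1C(C2CC2)=NO[C@H]1C#N`, labelled `CO[C@@H:5]1[C:1](C2CC2)=[N:2][O:6][C@H:8]1C#N`, is an isoxazoline: a five-membered ring that runs C1, N2, O6, C8, C5 and back to C1. Its one ring double bond lies between C1 and N2, and N2 and O6 are joined by a single bond as drawn. The cyclopropyl group remains on C1, the ring carbon between N2 and C5. The methoxy group ends up on C5, the ring carbon between C1 and C8. The cyano group ends up on C8, the ring carbon between C5 and O6. C5 and C8 each keep one hydrogen, and the drawn product specifies the configuration at both.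

As drawn, this reaction is a 1,3-dipolar cycloaddition of a nitrile oxide to an alkene; a card of that class is counted over 33 such reactions that we have computed ourselves, each with a path that joins its two ends; all of them pair a nitrile oxide with an (E)-1,2-disubstituted alkene, and vary in the group on the nitrile oxide's carbon and in the (E) group on the beta carbon of the unsaturated nitrile. Energies are electronic energies at ωB97M-V/def2-TZVP//B3LYP-D3(BJ)/def2-SVP in the gas phase; a barrier counts from the separated molecules. The card's median barrier is 14.0 kcal/mol, and eight of ten of its barriers lie between 10.8 kcal/mol and 21.3 kcal/mol. With each member left out in turn, the median of the others misses its barrier by 4.5 kcal/mol on the mean and comes within two kcal/mol for 9% of them. Left out in its turn, this reaction is given 14.0 kcal/mol. The barrier from the calculation itself is 18.3 kcal/mol. Against the card's middle eight tenths this barrier lies inside the span. The estimate came out 4.3 kcal/mol too low, a miss about as large as the card's mean error of 4.5 kcal/mol. At the saddle point, for C1-C5 eight of ten of the card's reactions have 2.04 Å to 2.20 Å, the card estimates 2.14 Å, and the calculation gives 2.03 Å; for O6-C8 eight of ten of the card's reactions have 2.25 Å to 2.45 Å, the card estimates 2.31 Å, and the calculation gives 2.32 Å. The saddle point is early, judged by how far the bond changes have come.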